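`CN(C)C(=O)[CH:1]=[N+:5]=[N-:7].C[C:9]1=[CH:8]C1`

Two bonds have to be made, and both need naming with care. C1-C9 forms and N7-C8 forms. No bond of either partner is broken outright. The partners are the diazo compound `CN(C)C(=O)[CH:1]=[N+:5]=[N-:7]` and the cyclopropene `C[C:9]1=[CH:8]C1`, and what comes out is `CN(C)C(=O)[C@@H:1]1[N:5]=[N:7][C@@H:8]2C[C@:9]12C`. The whole change is `CN(C)C(=O)[CH:1]=[N+:5]=[N-:7].C[C:9]1=[CH:8]C1>>CN(C)C(=O)[C@@H:1]1[N:5]=[N:7][C@@H:8]2C[C@:9]12C`.

What can be read off the drawings? In the diazo compound C1 carries the dimethylamide group and is doubly bonded to N5, which bears the positive formal charge; N7 at the end bears the negative one. In the cyclopropene C9 carries the methyl group and C8 a hydrogen. In the product C1-N5 drops to a single bond and C9-C8 drops to a single bond, while the two nitrogen atoms stay joined by a double bond as drawn. The new ring of the product has five members and shares the edge between C8 and C9 with the three-membered ring. At the transition state the reacting atoms C1, N5, N7, C8 and C9 form a ring of five atoms, with the amide carbonyl group s-trans to the C1-N5 bond.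

The drawings leave several things open. How high is the climb? Where on the path does its top lie? How do the two new bonds compare there? Does the path hold any intermediate?

A sceptic wants the conventions fixed in advance. On the energies, energies are given in electronic energy at B3LYP-D3(BJ)/def2-SVP in the gas phase, unless something else is named, and a barrier is counted from the complex of the two partners. On the bonds, bond orders are Wiberg bond orders in the IAO basis.

Start at the reactant end and look at the two gaps that must close, the one at the carbon carrying the amide and the one at the terminal nitrogen. The computed path shows that at 4% of the stretch of the path in which the bonds change the electronic energy at B3LYP-D3(BJ)/def2-SVP in the gas phase is 9.4 kcal/mol above the complex of the two partners, with C1-C9 at 2.63 Å (bond order 0.06), N7-C8 at 2.54 Å (0.07).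

The next thing to know is where the top of the climb stands. In the calculation, the transition state lies at 31% of the stretch of the path in which the bonds change. How does that position rate against the bond changes? Judged by how far the bond changes have come, the transition state is early. The two gaps are worth comparing at that very spot, and C1-C9 and N7-C8 are about equally far along at the transition state.

Now the height itself. The path's own top corresponds to a 15.7 kcal/mol barrier in electronic energy above the complex of the two partners at B3LYP-D3(BJ)/def2-SVP in the gas phase. A single method is thin evidence, and on the same geometries a second one yields an 18.4 kcal/mol barrier in electronic energy above the complex of the two partners at ωB97M-V/def2-TZVP//B3LYP-D3(BJ)/def2-SVP in the gas phase.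

Beyond the top, the same two distances and their bond orders are again the things to watch. There at 50% of the stretch of the path in which the bonds change the electronic energy at B3LYP-D3(BJ)/def2-SVP in the gas phase is 9.8 kcal/mol above the complex of the two partners, with C1-C9 at 2.09 Å (bond order 0.54), N7-C8 at 2.10 Å (0.52).

When does each new bond pass its midpoint? For the carbon-carbon contact, C1-C9 reaches half of its change at 46% of the stretch of the path in which the bonds change. For the nitrogen-carbon contact, N7-C8 reaches half of its change at 50% of that stretch.

One question is left, whether anything rests between the partners and the bicyclic product. On that, the path runs in one stage.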